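`O=[N+]([O-])c1cccc([C:3](/[CH:4]=[CH:6]\[CH:5]=[CH2:9])=[O:8])c1`

Note to self, groups first: the carbonyl carbon C3 carries a phenyl ring with a nitro group meta to it, and the reaction as drawn is `O=[N+]([O-])c1cccc([C:3](/[CH:4]=[CH:6]\[CH:5]=[CH2:9])=[O:8])c1>>O=[N+]([O-])c1cccc([C:3]2=[CH:4][CH:6]=[CH:5][CH2:9][O:8]2)c1`. As drawn, from left to right, this step is a 6 pi electrocyclic ring closure.

The reactant `[CH2:9]=[CH:5]/[CH:6]=[CH:4]\[C:3](=[O:8])c1cccc([N+](=O)[O-])c1` is an aryl ketone. C3 is double-bonded to O8, and its two other bonds go to the ring and to C4. From C3 runs an open chain of four carbons in the order C4, C6, C5, C9, with double bonds at C4-C6 and C5-C9 and a single bond at C5-C6 between them. C4, C6 and C5 each bear one hydrogen and no other substituent, and C9 is a bare methylene end with two hydrogens. The C4-C6 double bond is drawn cis, with C3 and C5 on the same side of it. Read along the atoms O8, C3, C4, C6, C5, C9, that makes three double bonds in alternation with two single bonds, with O8 and C9 as the two ends of the run.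

Now the changes. C9-O8 forms, and it is the one new bond; nothing breaks outright. Everything else is a change of order. C3-O8 drops to a single bond, C4-C6 drops to a single bond, and C5-C9 drops to a single bond. C3-C4 rises to a double bond, and C5-C6 rises to a double bond.

The product `O=[N+]([O-])c1cccc([C:3]2=[CH:4][CH:6]=[CH:5][CH2:9][O:8]2)c1` is a six-membered ring containing one oxygen. O8 now bears both C3 and C9, C9 is a methylene carbon on oxygen, and C3 carries the nitrophenyl ring on a ring double bond.

The geometries come from B3LYP-D3(BJ)/def2-SVP; the barriers, electronic energies in the gas phase, count from the reactant at its lowest located minimum. This step's barrier is 23.2 kcal/mol at M06-2X/def2-TZVP and 22.4 kcal/mol at ωB97M-V/def2-TZVP: it moves by -0.8 kcal/mol. That move has a median of -0.4 kcal/mol in its class (171 steps computed alike) and runs from -1.0 kcal/mol to +0.2 kcal/mol in eight of ten: this step lies inside that span. The class's median move, -0.4 kcal/mol, is small: what counts on a next step of this class computed alike is the allowance: the barrier at M06-2X/def2-TZVP with the median added came within 0.6 kcal/mol of the barrier at ωB97M-V/def2-TZVP in eight of ten or more of these steps. For this step the sum is 22.8 kcal/mol and the barrier at ωB97M-V/def2-TZVP 22.4 kcal/mol: 0.4 kcal/mol apart, within the allowance.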